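`C[C:8](=[C:3]=O)[CH:1](C)C`

Start with what the drawings settle. Both reactants are ketenes: C3 bears the oxygen and is doubly bonded to C8. Both carry an isopropyl group on C8, and its carbon C1 bears two methyl groups and the hydrogen H1. In `C[C:8](=[C:3]=O)[CH:1](C)C` the remaining position on C8 holds a methyl group; in `C[CH:1](C)[CH:8]=[C:3]=O` it holds a hydrogen. What must happen can also be read off. C8-H1 forms, C1-C3 forms, C1-H1 breaks, and C8-C3 drops to a single bond. The products are the three-membered ring ketones `CC1C(=O)C1(C)C` and `CC1(C)CC1=O`.

Where does the change sit? It sits on C8, an atom that gains a bond, and the one that receives H1.

What might that do to the barrier? The forecaster reasoned that a methyl group on C8 would stabilise the ketene reactant. It expected a barrier counted from that reactant to rise in that case. It pictured a tight transition state with no room for a methyl group on C8 beside the two methyl groups on C1. The forecaster concluded that the hydrogen member would have the lower barrier, and it judged the gap to be moderate.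

Barriers are counted from the minimum at the reactant end of the path; unless something else is named they are given in electronic energy, in the gas phase, at ωB97M-V/def2-TZVP//B3LYP-D3(BJ)/def2-SVP. The blind forecast that the hydrogen member would have the lower barrier does not hold: the barrier in electronic energy above the minimum at the reactant end of the path at ωB97M-V/def2-TZVP//B3LYP-D3(BJ)/def2-SVP in the gas phase for the hydrogen member, 70.5 kcal/mol, is higher than that for the methyl member, 68.2 kcal/mol. As for the size of the gap, the blind forecast of 2.0 kcal/mol for the gap by which the hydrogen member would lie below the other, both barriers taken in electronic energy above the minimum at the reactant end of the path at ωB97M-V/def2-TZVP//B3LYP-D3(BJ)/def2-SVP in the gas phase, came out 4.3 kcal/mol too large. The barrier in electronic energy above the minimum at the reactant end of the path at ωB97M-V/def2-TZVP//B3LYP-D3(BJ)/def2-SVP in the gas phase of the methyl member lies 2.3 kcal/mol below that of the hydrogen member.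

What, then, has to be known about each saddle point? The group was changed on C8, and the next bond to ask about is C8-H1, then C1-C3, then C1-H1. In both members the reacting atoms form a ring of four atoms at the transition state. The optimised structure of one has 1.38 Å for C8-H1 and 1.53 Å for C1-C3 and 1.25 Å for C1-H1 at the transition state of the methyl member. Its counterpart has 1.41 Å for C8-H1 and 1.54 Å for C1-C3 and 1.22 Å for C1-H1 at the transition state of the hydrogen member.

Distances alone leave open how far each bond has come. By bond order is meant the Wiberg bond order in the IAO basis, at B3LYP-D3(BJ)/def2-SVP. Set side by side, the two members are about the same in the C8-H1 distance, the C1-C3 distance, the share of its change in bond order that C8-H1 has made, the share of its change in bond order that C1-C3 has made and the share of its change in bond order that C1-H1 has made, all at the transition state.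

Which bond is further along within each member? At the transition state of the methyl member, C8-H1 is less advanced than C1-C3, and at the transition state of the methyl member, C1-C3 is further along than C1-H1. At the transition state of the hydrogen member, C8-H1 is less advanced than C1-C3, and at the transition state of the hydrogen member, C1-C3 is further along than C1-H1.

Where on the path does the saddle point stand? The transition state is central in both members.

And where does the step end? The reaction energy in electronic energy between the minima at the two ends of the path at ωB97M-V/def2-TZVP//B3LYP-D3(BJ)/def2-SVP in the gas phase for the hydrogen member, 16.8 kcal/mol, and that for the methyl member, 16.4 kcal/mol, are about the same.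

One check remains: how much of the barrier picture hangs on the method? The calculation also has a barrier for the methyl member of 68.5 kcal/mol in electronic energy above the minimum at the reactant end of the path at B3LYP-D3(BJ)/def2-SVP in the gas phase. Beside that stands a barrier for the hydrogen member of 71.5 kcal/mol in electronic energy above the minimum at the reactant end of the path at B3LYP-D3(BJ)/def2-SVP in the gas phase.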